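Read as drawn, the reactant `[H]/[N:8]=[CH:5]/[CH:2]([C:6]#N)[OH:9]` is a short chain in which C2 carries three things: the hydroxyl group O9-H9, the cyano group through C6, and the neighbouring carbon C5. That carbon C5 is doubly bonded to N8, an imine nitrogen that bears one hydrogen of its own. In the product `N#[C:6][CH:5]([NH2:8])[CH:2]=[O:9]` the cyano group sits on C5, N8 is an amino nitrogen that holds the former H9, and C2 is the carbon of an aldehyde. Two bonds form, C5-C6 and N8-H9. Two bonds break, C2-C6 and O9-H9. The bond C2-O9 rises to a double bond, and C5-N8 drops to a single bond. The reacting atoms form a ring of six atoms at the transition state.

From these structures alone a forecaster worked out a course for the step. The forecaster reasoned that placing the proton on N8 would make C5 inviting to the cyano carbon. It reasoned further that taking the proton from O9 would push the cyano group off C2. The proton shift was therefore expected to be the trigger, with N8-H9 changing before C5-C6. The forecaster pictured the cyano carbon bridging C2 and C5 in a tight arrangement, and it thought that charge separation would add to the cost of the climb. The transition state should then be central, with the proton across and the cyano group midway between the two carbons. Since the proton was expected to finish its move before the heavy atoms shifted, the forecaster concluded that the path would run in two stages.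

Two conventions are needed to follow the computed path. On the energies: unless something else is named, an energy here is an electronic energy at B3LYP-D3(BJ)/def2-SVP in the gas phase, and a barrier is counted from the minimum at the reactant end of the path. On the bonds, by bond order is meant the Wiberg bond order in the IAO basis.

Near the reactant end the thing to look at is where H9 stands between O9 and N8, and how C6 is placed relative to C2 and C5: at 1% of the stretch of the path in which the bonds change the electronic energy at B3LYP-D3(BJ)/def2-SVP in the gas phase is 6.1 kcal/mol above the minimum at the reactant end of the path, with C5-C6 at 2.28 Å (bond order 0.03), N8-H9 at 1.65 Å (0.15), C2-C6 at 1.50 Å (0.97), O9-H9 at 0.99 Å (0.71).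

The next question is where the top of the profile lies; the transition state comes at 47% of the stretch of the path in which the bonds change. The climb to it comes out as a 35.7 kcal/mol barrier in electronic energy above the minimum at the reactant end of the path at B3LYP-D3(BJ)/def2-SVP in the gas phase. A single-point energy on the same geometries gives a 37.9 kcal/mol barrier in electronic energy above the minimum at the reactant end of the path at ωB97M-V/def2-TZVP//B3LYP-D3(BJ)/def2-SVP in the gas phase. On the height of the climb, the blind forecast of 33.0 kcal/mol for the barrier in electronic energy above the minimum at the reactant end of the path at B3LYP-D3(BJ)/def2-SVP in the gas phase came out 2.7 kcal/mol too low.

How far has each bond come at that summit? For the two bonds to H9, at the transition state, O9-H9 and N8-H9 are about equally far along, and at the transition state, N8-H9 is further along than C2-C6. Between the two carbon-carbon bonds, C2-C6 is further along than C5-C6 at the transition state. The blind forecast that the transition state would be central does not hold: judged by how far the bond changes have come, the transition state is late.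

The sequence over the whole stretch can be taken from the points at which each bond is midway through its change. For the proton, O9-H9 is half changed at 14% of the stretch of the path in which the bonds change, and N8-H9 is half changed at 14% of that stretch. For the cyano group, C2-C6 is half changed at 49% of that stretch, whereas C5-C6 is half changed at 70% of that stretch. As to the sequence, the blind forecast that N8-H9 would change before C5-C6 along the path holds: along the path N8-H9 changes before C5-C6. Concerning the form of the profile, the forecast that the path would run in two stages does not hold: the path runs in one stage.

What remains is the product end, where the bond of interest is the one between C6 and its new carbon: at 97% of the stretch of the path in which the bonds change the electronic energy at B3LYP-D3(BJ)/def2-SVP in the gas phase is 9.5 kcal/mol above the minimum at the reactant end of the path, with C5-C6 at 1.68 Å (bond order 0.83), N8-H9 at 1.02 Å (0.89), C2-C6 at 2.21 Å (0.07), O9-H9 at 2.27 Å (0.02).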